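What lay before the forecaster? Only the drawn structures, the list of changing bonds, and the method and medium to be used. Of the calculation's results it saw nothing. The reaction is `C[OH:7].C[C:9](=N)[CH3:6]>>[H]/N=[C:9](/C)[O:7]C.[CH4:6]`. The reactants are methanol, `C[OH:7]`, and an imine, `C[C:9](=N)[CH3:6]`. The products are `[H]/N=[C:9](/C)[O:7]C` and methane, `[CH4:6]`.

What do the drawings demand? O7-H7 breaks and C6-C9 breaks. H7-C6 forms and O7-C9 forms. The four reacting atoms H7, C6, C9 and O7 make up a ring of four atoms at the transition state.

How high did the forecaster think the barrier would be? The forecaster reasoned that the breaking carbon-carbon single bond is strong and nonpolar. It thought that nothing in the imine weakens that bond. It reasoned that carbon accepts a hydrogen poorly, since its orbitals are directional. A ring of four was expected to force a badly bent transfer. The forecaster judged that the imine nitrogen would help somewhat by making C9 open to attack by O7. The departing methyl carbon was expected to get almost no stabilisation as a leaving fragment. The forecaster concluded that the barrier should lie above those usual for pericyclic reactions.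

Where did it place the transition state between the two sides? The forecaster argued that the bonds made and the bonds lost nearly balance in strength. The conjugated product was expected to tip the balance a little toward the product side. The forecaster inferred that a nearly thermoneutral exchange should have a central transition state.

What did that mean for the two breaking bonds? The carbon-carbon bond was expected to be stretched beyond the point of a half bond. The oxygen-hydrogen bond was expected to be elongated only a little. The forecaster pictured the hydrogen as shared between O7 and C6.

The saddle point and the energies are the RGD1 data set's: electronic energies at B3LYP-D3/TZVP in the gas phase, each side as the set optimised it, each molecule on its own. The set assigned the saddle point to this reaction with a trained classifier and reports no path followed from it at a DFT level. Bond orders (Wiberg, IAO basis) and IAO charges are ours, at B3LYP-D3(BJ)/def2-SVP on the set's geometries.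

How long are the breaking bonds at the saddle point? The optimised structure has O7-H7 at 1.24 Å at the transition state. On this bond to hydrogen, the forecast of 1.25 Å for O7-H7 is 0.01 Å longer than the calculated value and counts as a hit. The bond to the departing methyl group appears as C6-C9 at 2.19 Å. The forecast of 2.10 Å for C6-C9 is 0.09 Å shorter than the calculated value and counts as a hit.

And the forming bonds? The same structure shows H7-C6 at 1.39 Å and O7-C9 at 1.96 Å.

How much bonding is there across the ring? For the forming pair, the bond order of H7-C6 at the transition state, 0.41, and that of O7-C9, 0.36, are about the same. For the breaking pair, the bond order of C6-C9 at the transition state, 0.31, is smaller than that of O7-H7, 0.39.

How far has each bond come? Of the breaking bonds, C6-C9 has made 70% of its change in bond order at the transition state, and O7-H7 has made 56% of its change in bond order. Of the forming bonds, H7-C6 has made 42% of its change in bond order, and O7-C9 has made 35% of its change in bond order. Around C9, at the transition state, O7-C9 is less advanced than C6-C9. Around C6, C6-C9 is further along than H7-C6 at the transition state. The spread among the four is expressed by a synchronicity of 0.84 at the transition state. Over the whole ring, the four forming and breaking bonds have made 50% of their change in bond order on average at the transition state. Regarding the position of the saddle point, the blind forecast that the transition state would be central holds: the transition state is central.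

What are the energies? The two sides are separated by a -8.7 kcal/mol reaction energy. At this level, the exchange lies further downhill than the nearly thermoneutral one that the forecaster expected. The back reaction faces a reverse barrier of 83.4 kcal/mol above the separate products. In the forward direction the calculation finds a barrier above the separate reactants that comes to 74.8 kcal/mol. For this height, the blind forecast of 68.0 kcal/mol for the barrier lies 6.8 kcal/mol under the calculated value.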